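Start with what sits on each reacting atom in `CC(=O)[N-:8]/[N+:4](C)=[N:7]/C.C1CC1[CH:9]=[CH2:6]>>CC(=O)[N:8]1[N:4](C)[N:7](C)[CH2:6][C@@H:9]1C1CC1`. The left-hand partner is a chain of three nitrogens. N8 at one end carries an acetyl group and is drawn with a formal minus charge. N4 in the middle carries a methyl group and a formal plus charge. N7 at the other end carries a methyl group of its own and is joined to N4 by a double bond. The two ends of the chain therefore carry different groups: an acetyl group on one, a methyl group on the other. The right-hand partner has a cyclopropyl group on a carbon-carbon double bond. C9 is the alkene carbon that holds the cyclopropyl group and one hydrogen, and C6 is the methylene end with two hydrogens.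

Now trace the atoms into the product. N7 ends up on C6 and N8 ends up on C9, so the end of the chain with the methyl group goes to the methylene end of the alkene, and the end with the acetyl group goes to the carbon with the cyclopropyl group. N7-C6 forms and N8-C9 forms in the same step. N7-N4 drops to a single bond, and C6-C9 drops to a single bond. The formal charges on N8 and N4 are gone in the product. The product is a ring of five atoms: three nitrogens in a row and two carbons. The three-membered ring stays whole on C9, the acetyl group stays on N8, and each methyl group stays on its nitrogen. The transition state of this step has the endo shape.

No structure was relaxed in a solvent: each number there rests on single points at the gas-phase geometries and is set against the gas phase; energies are electronic, at B3LYP-D3(BJ)/def2-SVP, the barrier counted from the complex of the two partners; 0.5 kcal/mol or less counts as about the same. The calculation gives a barrier of 13.7 kcal/mol in the gas phase. In acetonitrile the conductor-like model raises the barrier by 1.4 kcal/mol and SMD raises it by 1.1 kcal/mol. In toluene the conductor-like model raises the barrier by 0.8 kcal/mol and SMD raises it by 0.1 kcal/mol: the second counts as about the same as in the gas phase. In the conductor-like model the barrier comes out 0.6 kcal/mol higher in acetonitrile than in toluene. Charges are IAO charges. The labelled atoms are N8, N4 and N7 of the nitrogen chain and C6 and C9 of the alkene; at them N7-C6 and N8-C9 form, and N7-N4 and C6-C9 drop to single bonds. The labelled atoms bear 0.33 e less charge, whatever its sign, at the transition state than at the reactant end of the path. Of every 100 steps computed alike whose labelled atoms bear over 0.10 e less charge, signs aside, at the transition state, acetonitrile in the conductor-like model lowers the barrier in 30, leaves it about the same in 35 and raises it in 35: this step is one of the 35 with the higher barrier; in SMD acetonitrile raises this step's barrier.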